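Start with what sits at the reacting atoms in the drawing: `Clc1cccc(/[N:7]=[CH:9]/[O:5][c:6]2ccccc2)c1>>Clc1cccc([N:7]([CH:9]=[O:5])[c:6]2ccccc2)c1`. As drawn, from left to right, this step is a Chapman rearrangement. N7 carries a phenyl ring with a chlorine in the meta position, and it is joined by a double bond to C9. C9 is the carbon between nitrogen and oxygen; besides N7 and O5 it carries one hydrogen. O5 has single bonds to C9 and to C6, and C6 is a ring carbon of a phenyl group with no substituent. The reactant is a formimidate whose oxygen carries that plain phenyl group. The chlorine is on the other ring, the one attached to nitrogen.

Every change lies among the atoms C6, O5, C9 and N7. The bond C6-N7 forms, and C6-O5 breaks. The ring carbon C6 changes its partner: O5 is replaced by N7, and the phenyl ring stays attached through that same carbon. O5-C9 rises to a double bond. C9-N7 drops to a single bond. The chlorinated ring keeps all its bonds, and so does the hydrogen on C9. The whole change happens inside one molecule: the arrow has one species on each side, both with the same atoms, and neither carries a formal charge. What is new in the product is a formamide: N7 now bears both rings and the formyl carbon C9, and C9 bears O5 as its carbonyl oxygen.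

Gas phase, electronic energies, barriers from the reactant at its lowest located minimum; the geometries come from B3LYP-D3(BJ)/def2-SVP. At M06-2X/def2-TZVP this step's barrier is 48.8 kcal/mol, at ωB97M-V/def2-TZVP 45.4 kcal/mol: a move by -3.4 kcal/mol. For that change the class's median is -3.1 kcal/mol over 117 steps computed alike; eight of ten lie between -3.9 kcal/mol and -2.7 kcal/mol; this step lies inside that span. What to allow for on a next step of this class computed alike: 0.8 kcal/mol around the barrier at M06-2X/def2-TZVP with the class's median added, as in eight of ten or more of these steps. This step's own sum, 45.7 kcal/mol, misses its barrier at ωB97M-V/def2-TZVP by 0.3 kcal/mol: within the allowance; without the median added the miss is 3.4 kcal/mol; this step is itself among the 117 steps counted.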